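At the reactant end of the path, before any bond has started to change, the molecule is a cyclopentadiene with one saturated ring carbon, and the step as drawn runs `CC[C:3]1=[CH:7][CH:6]=[CH:2][C@:5]1(C)[C:4](=O)OC>>CC[C@@:3]1([C:4](=O)OC)[CH:7]=[CH:6][CH:2]=[C:5]1C`. As drawn, from left to right, this step is a [1,5]-sigmatropic shift of an acyl group around a cyclopentadiene ring.

The reactant, `CC[C:3]1=[CH:7][CH:6]=[CH:2][C@:5]1(C)[C:4](=O)OC`, has a ring of five carbons, taken in order C3, C7, C6, C2 and C5, with C5 bonded back to C3. Its two ring double bonds are C3-C7 and C6-C2. C5 is the saturated ring carbon. It bears a methyl group and the ester group, which is attached through its carbonyl carbon, C4; C4 in turn carries the carbonyl oxygen and a methoxy group. With four different groups on it, C5 is a stereocentre. C3, the ring neighbour of C5, bears an ethyl group and no hydrogen. C7, C6 and C2 carry one hydrogen each, with C7 next to C3 and C2 next to C5.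

The product, `CC[C@@:3]1([C:4](=O)OC)[CH:7]=[CH:6][CH:2]=[C:5]1C`, has the same ring and the same atoms, and it is an isomer of the reactant. Now C3 is the saturated ring carbon and the stereocentre, bearing the ethyl group and the ester group. C5 is an alkene carbon of the ring and still bears its methyl group. The ring double bonds of the product are C7-C6 and C5-C2.

Between these two structures, one bond forms and one breaks. C4-C3 forms, joining the ester carbon to the ring carbon that bears the ethyl group. C4-C5 breaks, parting the ester carbon from the ring carbon that bears the methyl group. The bond joining C3 to C5 is drawn single on both sides. Around the rest of the ring, C3-C7 drops to a single bond and C6-C2 drops to a single bond, while C7-C6 rises to a double bond and C5-C2 rises to a double bond. The methoxy group and the carbonyl oxygen stay on C4 throughout, and no hydrogen changes place. The methyl group and the ethyl group stand directly on the two carbons between which C4 moves.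

How far a bond has come means the share that it has made of its change in Wiberg bond order between the path's two ends; energies are electronic, at B3LYP-D3(BJ)/def2-SVP, in the gas phase, counted from the minimum at the reactant end of the path. The step has a barrier of 28.5 kcal/mol and a reaction energy of -1.7 kcal/mol. The saddle point has C4-C3 at 1.92 Å (bond order 0.42) and C4-C5 at 1.92 Å (bond order 0.42). At the saddle point the two forming and breaking bonds have come 50% of their way on the mean; its class, 97 steps computed alike, has a median of 50%, with eight of ten from 48% to 52%: this step lies inside that span. Up to a reaction energy of -1.7 kcal/mol, their median, these steps make up the half with the lower reaction energies, with saddle points at a median of 49%; the other half at 50%: within a point of each other: in this class the two halves do not part; this step is of the half with the lower reaction energies. Its class beside two others computed alike, in the order of their median reaction energies; each gives that median and the median of how far the bonds have come at the saddle points: an intramolecular Diels-Alder reaction, 333 steps: -36.3 kcal/mol, 35%; a 1,3-dipolar cycloaddition of a diazo compound to an alkene, 674 steps: -23.3 kcal/mol, 34%; this step's class, 97 steps: -1.7 kcal/mol, 50%. On a next step of this step's class allow for 2 points to either side of the class's median: eight of ten or more of its steps lie within that. At the more reliable ωB97M-V/def2-TZVP the median reaction energy for the 1,3-dipolar cycloaddition of a diazo compound to an alkene would be about -31 kcal/mol in place of -23.3 kcal/mol.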